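Question: by what path does the step `O=C(C(F)(F)F)[C:10]1=[C:1](c2ccccc2)[O:9][C:2](=[O:6])[C:7]1=[O:5]>>[O+:6]#[C-:2].O=C(C(F)(F)F)[C:10]([C:1](c1ccccc1)=[O:9])=[C:7]=[O:5]` run, and how high is its barrier?

The reactant is a five-membered ring. C1 carries the phenyl group and is bonded to the ring oxygen O9. C10 carries the trifluoroacetyl group and is double-bonded to C1. C2 and C7 each carry a carbonyl oxygen, O6 and O5, and they are bonded to each other. C2 also holds O9, and C7 also holds C10. Two bonds break, O9-C2 and C2-C7, and C2 leaves with O6 as carbon monoxide. O9-C1 rises to a double bond, C7-C10 rises to a double bond, C2-O6 rises to a triple bond, and C10-C1 drops to a single bond.

The step drawn here, read from left to right, is a loss of carbon monoxide from a furan-2,3-dione to an alpha-oxoketene.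

From these structures one would expect the lone pair on O9 to develop the O9-C1 double bond and shift the double bond from C10-C1 to C7-C10. The forecaster reasoned that this push would expel C2 from O9 first, and that C2-C7 would linger until C2 had become a carbonyl fragment ready to leave. The forecaster pictured a single concerted, asynchronous stage through one transition state. The phenyl group on C1 and the trifluoroacetyl group on C10 should lower the barrier, and breaking two ring bonds should still cost a good deal. The forecaster judged that the step would be about thermoneutral or mildly endothermic, so the transition state should be central.

Now to the calculation. Barriers are counted from the minimum at the reactant end of the path; unless something else is named they are given in electronic energy, in the gas phase, at B3LYP-D3(BJ)/def2-SVP. The charges are IAO charges and the bond orders are of Wiberg's kind, in the IAO basis.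

The bonds to watch are O9-C2 and C2-C7. 2% into the stretch of the path in which the bonds change, the electronic energy at B3LYP-D3(BJ)/def2-SVP in the gas phase stands at 8.6 kcal/mol above the minimum at the reactant end of the path; O9-C2 is 1.47 Å long (bond order 0.86), C2-C7 is 1.60 Å long (0.85).

How high is the barrier? The calculation gives a barrier in electronic energy above the minimum at the reactant end of the path at B3LYP-D3(BJ)/def2-SVP in the gas phase that comes to 30.4 kcal/mol. Beside it stands a barrier in electronic energy above the minimum at the reactant end of the path at ωB97M-V/def2-TZVP//B3LYP-D3(BJ)/def2-SVP in the gas phase that comes to 26.8 kcal/mol. Turning to the height, the blind forecast of 32.0 kcal/mol for the barrier in electronic energy above the minimum at the reactant end of the path at B3LYP-D3(BJ)/def2-SVP in the gas phase came out 1.6 kcal/mol too high, which counts as a hit.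

Where does the transition state lie? The transition state lies at 49% of the stretch of the path in which the bonds change. On the position of the saddle point, the blind forecast that the transition state would be central does not hold: judged by how far the bond changes have come, the transition state is late.

Do O9-C2 and C2-C7 change together or one after the other? O9-C2 is half changed at 25% of the stretch of the path in which the bonds change, and C2-C7 is half changed at 43% of that stretch. The blind forecast that O9-C2 would change before C2-C7 along the path holds: along the path O9-C2 changes before C2-C7. The forecast that the path would run in one stage holds: along the path the bonds change in one stage.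

Next, O9-C2 and C2-C7 once again. 99% into the stretch of the path in which the bonds change, the electronic energy at B3LYP-D3(BJ)/def2-SVP in the gas phase stands at 24.9 kcal/mol above the minimum at the reactant end of the path; O9-C2 is 2.52 Å long (bond order 0.06), C2-C7 is 2.69 Å long (0.05).

The point at 99% of that stretch is not the path's end: its energy stands 7.4 kcal/mol above the minimum at the product end of the path. The step carries a reaction energy of 17.5 kcal/mol in electronic energy between the minima at the two ends of the path at B3LYP-D3(BJ)/def2-SVP in the gas phase. B3LYP-D3(BJ)/def2-SVP puts this step's reaction energy too high: on the same geometries ωB97M-V/def2-TZVP gives +8.5 kcal/mol.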